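Study notes, groups at the reacting atoms, straight off the drawing: `CC[N+:4](=[CH2:8])[O-:1].C/[N:2]=[CH:5]/CC(F)(F)F>>CC[N:4]1[CH2:8][N:2](C)[C@@H:5](CC(F)(F)F)[O:1]1`. The step drawn here, read from left to right, is a 1,3-dipolar cycloaddition of a nitrone to an imine. The nitrone carries an ethyl group on N4, which bears the positive formal charge; O1 bears the negative one, and C8 is a methylene end, double-bonded to N4. The imine has a methyl group on N2, and C5 holds one hydrogen and a methylene bearing a trifluoromethyl group. Two bonds form: C8-N2 joins the methylene end of the nitrone to the imine nitrogen, and O1-C5 joins the nitrone oxygen to the imine carbon. C8-N4 drops to a single bond, and N2-C5 drops to a single bond. The transition state is exo, its reacting atoms forming a ring of five atoms. The product is a five-membered ring made up of O1, N4, C8, N2 and C5, with no formal charges as drawn. C5 is drawn there as a stereocentre. A solvent model enters by single points alone, on the geometries optimised in the gas phase; barriers are told in electronic energy, at B3LYP-D3(BJ)/def2-SVP; barriers are heights above the separated molecules. The barrier of this step is 11.6 kcal/mol in the gas phase, 13.0 kcal/mol in a conductor-like polarizable continuum model of toluene; the shift with the change of medium is +1.4 kcal/mol. In the class as counted, 63 steps, this change of medium moves the barrier by +1.9 kcal/mol in the median; +1.2 kcal/mol to +2.5 kcal/mol covers eight of ten steps; this step is one of the counted; it lies within that span. Where a further step of this class comes in, add 1.9 kcal/mol to the value in the gas phase, and the result estimates that step's barrier in the conductor-like model of toluene, the margin being 0.7 kcal/mol, the farthest that the span runs from its median; such a margin leaves the continuum model's own error aside. With this step's own numbers the rule reads 11.6 kcal/mol plus 1.9 kcal/mol, or 13.5 kcal/mol; in the conductor-like model of toluene the calculation finds 13.0 kcal/mol; the gap, 0.5 kcal/mol, lies inside the margin; with nothing added the gap would be 1.4 kcal/mol.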